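`CC(C)/[CH:9]=[S+:8]/[O-:1].C[C:4](C)=[CH:2]C(F)F`

Let us put the ring on the board: at the saddle point the five reacting atoms C9, S8, O1, C4 and C2 form a ring, and we write the whole reaction beside it: `CC(C)/[CH:9]=[S+:8]/[O-:1].C[C:4](C)=[CH:2]C(F)F>>CC(C)[C@H:9]1[S:8][O:1][C:4](C)(C)[C@H:2]1C(F)F`.

As drawn, from left to right, this step is a 1,3-dipolar cycloaddition of a sulfine (a thiocarbonyl oxide) to an alkene.

On the left, C9 carries the isopropyl group and is doubly bonded to S8, and S8 holds O1. S8 bears the formal positive charge and O1 the formal negative charge. In the alkene, C4 carries two methyl groups and C2 carries the difluoromethyl group. Two bonds form, C9-C2 and O1-C4. C9-S8 drops to a single bond, and C2-C4 drops to a single bond in the same step. The product as drawn is a neutral five-membered ring in which S8 is bonded to both C9 and O1, and C2 is bonded to both C9 and C4. The calculation finds an endo saddle point, with the difluoromethyl group as the reference group.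

The saddle point and the minima on both sides are optimised at B3LYP-D3(BJ)/def2-SVP in gas phase, and every other level we take today is a single point on those geometries. How high is the barrier at the level of the geometry? What does each other level give for this same saddle point? And what happens to the reaction energy from level to level?

What follows is electronic energy at B3LYP-D3(BJ)/def2-SVP in the gas phase wherever nothing else is named, with each barrier counted from the separated molecules. Our starting number is a barrier in electronic energy above the separated molecules at B3LYP-D3(BJ)/def2-SVP in the gas phase that comes to 3.6 kcal/mol. We write beside it a barrier in electronic energy above the separated molecules at B3LYP/def2-SVP//B3LYP-D3(BJ)/def2-SVP in the gas phase that comes to 15.5 kcal/mol. Then comes a barrier in electronic energy above the separated molecules at PBE0-D3(BJ)/def2-TZVP//B3LYP-D3(BJ)/def2-SVP in the gas phase that comes to 14.7 kcal/mol. The next line on the board carries a barrier in electronic energy above the separated molecules at M06-2X/6-31G(d)//B3LYP-D3(BJ)/def2-SVP in the gas phase that comes to 6.4 kcal/mol. The last pair of levels differs in basis set alone. One of them gives a barrier in electronic energy above the separated molecules at ωB97X-D/def2-SVP//B3LYP-D3(BJ)/def2-SVP in the gas phase that comes to 9.1 kcal/mol. The other gives a barrier in electronic energy above the separated molecules at ωB97X-D/6-311+G(d,p)//B3LYP-D3(BJ)/def2-SVP in the gas phase that comes to 13.4 kcal/mol.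

Now the reaction energies, taken in the same order. We begin with a reaction energy in electronic energy between the separate, relaxed molecules of the two sides at B3LYP-D3(BJ)/def2-SVP in the gas phase that comes to -44.5 kcal/mol. Beside it we write a reaction energy in electronic energy between the separate, relaxed molecules of the two sides at B3LYP/def2-SVP//B3LYP-D3(BJ)/def2-SVP in the gas phase that comes to -33.0 kcal/mol. The next entry is a reaction energy in electronic energy between the separate, relaxed molecules of the two sides at PBE0-D3(BJ)/def2-TZVP//B3LYP-D3(BJ)/def2-SVP in the gas phase that comes to -31.0 kcal/mol. Then we have a reaction energy in electronic energy between the separate, relaxed molecules of the two sides at M06-2X/6-31G(d)//B3LYP-D3(BJ)/def2-SVP in the gas phase that comes to -54.3 kcal/mol. The last pair gives a reaction energy in electronic energy between the separate, relaxed molecules of the two sides at ωB97X-D/def2-SVP//B3LYP-D3(BJ)/def2-SVP in the gas phase that comes to -49.3 kcal/mol and a reaction energy in electronic energy between the separate, relaxed molecules of the two sides at ωB97X-D/6-311+G(d,p)//B3LYP-D3(BJ)/def2-SVP in the gas phase that comes to -39.9 kcal/mol.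

What separates each barrier from the one at the level of the geometry? We take the dispersion term on its own to begin with.

At B3LYP-D3(BJ)/def2-SVP, in electronic energy, the D3(BJ) dispersion term lowers the barrier, counted from the separated molecules, by 11.9 kcal/mol. Moving along the board, going from B3LYP-D3(BJ)/def2-SVP to PBE0-D3(BJ)/def2-TZVP//B3LYP-D3(BJ)/def2-SVP, in electronic energy in the gas phase, raises the barrier, counted from the separated molecules, by 11.0 kcal/mol. On the next line, going from B3LYP-D3(BJ)/def2-SVP to M06-2X/6-31G(d)//B3LYP-D3(BJ)/def2-SVP, in electronic energy in the gas phase, raises the barrier, counted from the separated molecules, by 2.7 kcal/mol. For the last pair we write two entries. The first entry is this: going from B3LYP-D3(BJ)/def2-SVP to ωB97X-D/def2-SVP//B3LYP-D3(BJ)/def2-SVP, in electronic energy in the gas phase, raises the barrier, counted from the separated molecules, by 5.5 kcal/mol. To close the board, going from B3LYP-D3(BJ)/def2-SVP to ωB97X-D/6-311+G(d,p)//B3LYP-D3(BJ)/def2-SVP, in electronic energy in the gas phase, raises the barrier, counted from the separated molecules, by 9.7 kcal/mol. Outside that comparison, ωB97M-V/def2-TZVP, which benchmarks usually find more accurate, gives this step a barrier of 16.1 kcal/mol and a reaction energy of -34.5 kcal/mol on the same geometries.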